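Which bonds have to be made and broken in `COc1cccc([C:7]#[N+:8][CH-:4]/[C:1](C)=[N:6]/C)c1>>COc1cccc(-[c:7]2[n:6](C)[c:1](C)[cH:4][n:8]2)c1`? C7-N6 has to form, and no bond has to break. The step drawn here, read from left to right, is a ring closure of a C-imidoyl nitrile ylide to an imidazole.

Is that one new bond the whole change? The drawing says otherwise. C1-N6 drops to a single bond, C4-C1 rises to a double bond, and C7-N8, a triple bond on the left, stands in the ring on the right. The chain of reacting atoms runs C7, N8, C4, C1, N6, so the two ends of that chain meet and a ring closes. The product holds a five-membered ring. The groups can be read off as well: C7 carries the aryl ring with its methoxy group, C1 a methyl group, N6 a second methyl group, and C4 one hydrogen. The formal charges stand on N8, plus, and C4, minus.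

None of this tells how close C7 and N6 stand at the saddle point, how far the other bonds have moved by then, or how high the saddle point lies. Each of these has to be asked in turn.

Is there a true saddle point at all? The optimised structure has a single imaginary frequency of 92i cm-1. How close are the two atoms there? Its geometry has a C7-N6 distance of 2.69 Å at the transition state, set against a C7-N6 distance of 1.39 Å at the product end of the path.

A distance alone is a weak witness, and bond orders are needed beside it. Bond orders are Wiberg bond orders in the IAO basis and charges are IAO charges, at B3LYP-D3(BJ)/def2-SVP. How much of the new bond exists at the saddle point? The structure has C7-N6 with a bond order of 0.14 at the transition state, and C7-N6 has covered 6% of the way to its product bond order. What of the three bonds around it? The calculation finds C7-N8 with a bond order of 2.20, C1-N6 with a bond order of 1.67 and C4-C1 with a bond order of 1.19. Where does that place this point between the two ends? This is an early transition state.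

Has charge shifted at the two atoms that are meeting? The calculation places 0.05 e on C7 at the reactant end of the path and 0.19 e on C7 at the transition state. On the other atom of the new bond stand -0.35 e on N6 at the reactant end of the path and -0.37 e on N6 at the transition state.

Now the height, and a convention is needed for it. Unless something else is named, an energy here is an electronic energy at PBE0-D3(BJ)/def2-SVP on geometries from B3LYP-D3(BJ)/def2-SVP in the gas phase, and a barrier is counted from the minimum at the reactant end of the path. How firm is the figure for the climb? The barrier in electronic energy above the minimum at the reactant end of the path in the gas phase, always with the saddle point and the minima on both sides as optimised at B3LYP-D3(BJ)/def2-SVP, comes to 1.3 kcal/mol at B3LYP-D3(BJ)/def2-SVP, 2.3 kcal/mol at B3LYP/6-31G(d), 2.1 kcal/mol at ωB97X-D/6-311+G(d,p), 2.0 kcal/mol at ωB97X-D/def2-TZVP and 0.8 kcal/mol at PBE0-D3(BJ)/def2-SVP. And with a surrounding medium? Going from the gas phase to the SMD (solvation model based on density) continuum model of acetonitrile at B3LYP-D3(BJ)/def2-SVP, in electronic energy, moves the barrier, counted from the reactant at its lowest located minimum, by 0.8 kcal/mol, which counts as about the same.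

One question remains: where does the step end? It ends with a reaction energy of -66.6 kcal/mol in electronic energy between the minima at the two ends of the path at PBE0-D3(BJ)/def2-SVP//B3LYP-D3(BJ)/def2-SVP in the gas phase.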